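A: Which groups sit next to the metal in this step? `C[C@@H]1CCC[C@@]2(C)[C@H](c3ccoc3)[C:7](=[O:4])[C@H]3O[C@]132.[IrH+:3]<-1<-2<-3<-45(<-[cH-]6[cH]4[cH]1[cH]3[cH]62)<-[NH2:6]CC[N:2]5S(=O)(c1ccc(cc1)C)=O>>C[C@@H]1CCC[C@@]2(C)[C@H](c3ccoc3)[C@H:7]([OH:4])[C@H]3O[C@]132.[Ir+:3]<-1<-2<-3<-45([N:2](S(=O)(=O)c6ccc(cc6)C)CC[NH:6]5)<-[cH]5[cH-]4[cH]1[cH]3[cH]52`

B: At the start Ir3 holds cyclopentadienyl and a tosylated ethylenediamine. Ir3 also holds the hydride H3, N2 is the sulfonamide nitrogen of the diamine, and N6 is its amine nitrogen, bearing the proton H6.

A: How do I read the ring in the drawing?

B: Arrows mark atoms through which ligands lend electrons to the metal, and neighbouring carbons with arrows are held side-on as one unit.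

A: What of the charges?

B: The whole is neutral, as the charges drawn on the metal and on its ring cancel.

A: And the organic partner?

B: It is a ketone: C7 bears O4 and stands between the furan-bearing carbon and a carbon of the epoxide ring. At the start and at the end the two molecules make up a single complex.

A: What happens between them?

B: The step is the reduction of a carbonyl group by an iridium hydride and the amine bound beside it. As drawn, C7-H3 and O4-H6 form while Ir3-H3 and N6-H6 break.

A: Where do the structures come from?

B: Energies and geometries are those of a neural network potential named OrbMol v2.

A: Tell me the forecast first.

B: The forecaster was given the structures, the type of step, the method and a remark on the start, but no number. The forecaster judged the metal a good hydride donor, with an electron-rich ring and a soft, polarised hold on H3, and took H6 as acidic enough to reach O4 and steer the carbonyl into an outer-sphere arrangement. It pictured one concerted but uneven event, with the hydride leading and the proton following almost at once. It reasoned that the epoxide oxygen withdrew electron density from C7 and favoured a low barrier, while the crowding from the furan-bearing carbon beside a quaternary centre cost some strain against the ring and the tosyl group. It noted that the start was already a hydrogen-bonded encounter minimum, and it settled on a modest barrier. For the energy change, it weighed relieved ring strain and a strong new carbon-hydrogen bond against the lost metal hydride, and with the alcohol still able to hydrogen-bond to the amido fragment it looked for a step slightly downhill. At the transition state it pictured the bond from Ir3 to H3 only mildly stretched and the new bond to C7 still long.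

A: What did the calculation find for the hydrogens in transit?

B: At the transition state the hydride lies nearer to carbon than to the metal but still bridges both, and the proton is on the move. In the first minimum Ir3-H3 is 1.57 Å, at the saddle point 1.81 Å. C7-H3 is 1.22 Å at the saddle point and 1.09 Å in the second minimum. N6-H6 is 1.02 Å in the first minimum and 1.22 Å at the saddle. O4-H6 is 0.97 Å in the second minimum. No length is given for O4-H6 in the transition state, where the method is less sure.

A: And the heavier atoms?

B: O4-C7 moves from 1.21 Å through 1.32 Å at the saddle point to 1.41 Å. At the saddle point the angle Ir3-H3-C7 comes to 149°. Ir3-N6 is 2.13 Å in the first minimum, 2.08 Å at the saddle and 1.94 Å in the second minimum. At the transition state Ir3-N2 comes to 2.07 Å; it is 2.10 Å in the first minimum and 2.01 Å in the second minimum.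

A: What about the energies?

B: OrbMol v2 aims to copy ωB97M-V/def2-TZVPD; a small network taught at this level on similar steps corrected its electronic energies. Zero-point energy is missing from the electronic energies, and a hydrogen moves in this step. The scale is gas-phase electronic energy, from the starting minimum. The hydride and the proton cross a barrier of 21.4 kcal/mol. The barrier starts from a single arrangement and conformer of the partners, and a lower one is not ruled out. Counted from the start, the final form is 7.7 kcal/mol higher, leaving 13.7 kcal/mol for the reverse step.

A: How did the forecast fare?

B: The forecast of 10.0 kcal/mol for the barrier lay 11.4 kcal/mol too low. On end minus start the forecaster offered -3.0 kcal/mol, which is 10.7 kcal/mol too low. The guess for C7-H3 in the transition structure, 1.55 Å, ended up 0.33 Å too long. For Ir3-H3 at the saddle the guess was 1.73 Å, 0.08 Å too short.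

A: What lies outside this account?

B: The other steps of the cycle were left out.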